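`O=[C:4]=[CH:5]F.Clc1ccccc1[CH:1]=[O:2]>>O=[C:4]1[C@H:5](F)[C@H:1](c2ccccc2Cl)[O:2]1`

`O=[C:4]=[CH:5]Br.Clc1ccccc1[CH:1]=[O:2]>>O=[C:4]1[C@H:5](Br)[C@H:1](c2ccccc2Cl)[O:2]1`

The two reactions drawn here belong to one class: read from left to right, each is a [2+2] cycloaddition of a ketene with a carbonyl compound to a beta-lactone.

The aldehyde partner is the same in the fluoro member and the bromo member: ortho-chlorobenzaldehyde, whose formyl carbon C1 carries the double bond to O2 and is attached to a benzene ring with a chlorine on the neighbouring ring carbon. The other partner in each is a monosubstituted ketene, with a central carbon C4 doubly bonded both to its own oxygen and to the terminal carbon C5. Two bonds form, the same two in both reactions: C5-C1 joins the terminal ketene carbon to the aldehyde carbon, and C4-O2 joins the central ketene carbon to the aldehyde oxygen. In the same step C5-C4 drops to a single bond, and C1-O2 drops to a single bond. One group is changed: C5 bears fluorine in the fluoro member and bromine in the bromo member, so this halogen sits directly on a reacting atom. Each product is a four-membered ring of three carbons and one oxygen. In it, C4 is the carbonyl carbon, C5 carries the halogen and one hydrogen, C1 carries the ortho-chlorophenyl group and one hydrogen, and O2 is the ring oxygen.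

At 1.0 kcal/mol or less a gap counts as too close to call; both media use one set of geometries, optimised in the gas phase; all barriers here are electronic energies from one level, B3LYP-D3(BJ)/def2-SVP; either member's barrier starts from the separated molecules.

In the gas phase one finds a barrier of 6.5 kcal/mol for the fluoro member and of 12.9 kcal/mol for the bromo member, a gap of 6.4 kcal/mol with the fluoro member as the lower.

For the fluoro member the barrier in a conductor-like polarizable continuum model of acetonitrile is 7.4 kcal/mol, for the bromo member it is 13.1 kcal/mol, a gap of 5.7 kcal/mol with the fluoro member as the lower.

The change from the gas phase to the conductor-like model of acetonitrile moves the fluoro member's barrier by +0.9 kcal/mol and the bromo member's by +0.2 kcal/mol; the bromo member's barrier less the fluoro member's makes a gap of +6.4 kcal/mol before the change and of +5.7 kcal/mol after, a move of 0.7 kcal/mol.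

With 455 pairs of 355 reactions of this class counted, a gap moves by 0.7 kcal/mol in the median where a barrier moves by 0.9 kcal/mol (sizes alone), and by 1.5 kcal/mol or less in eight pairs of ten; among the 332 pairs with a called gap in the gas phase the order is the same in the conductor-like model of acetonitrile for 306, the other way round for 5 and too close to call for 21; the count takes in this pair too.

With a further pair of the class in view, what the gap is in the gas phase serves as the estimate in the conductor-like model of acetonitrile, and eight of ten stay within 1.5 kcal/mol of that; a single barrier moves further, though by less than twice as much: 0.9 kcal/mol in the median against 0.7 kcal/mol; none of these numbers says how accurate the continuum model is.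

Worked on this pair: a move of 0.7 kcal/mol, within the allowance of 1.5 kcal/mol; the order of the two holds, with the fluoro member the lower in the gas phase as in the conductor-like model of acetonitrile.

How often such an estimate holds was counted on some computed cases of the class; for further cases it may hold less often.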